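In `C/[C:8]([N:7]=[N+:1]=[N-:6])=[N:5]\c1ccc(F)cc1>>C[c:8]1[n:7][n:1][n:6][n:5]1-c1ccc(F)cc1`, the one bond that has to be made is N5-N6, and no bond has to be broken. As drawn, from left to right, this step is an azide-tetrazole ring closure. The reactant `C/[C:8]([N:7]=[N+:1]=[N-:6])=[N:5]\c1ccc(F)cc1` is an open chain. Its carbon C8 carries a methyl group, stands in a double bond to N5, and holds an azide group through N7, whose nitrogens run in the order N7, N1, N6. N5 bears a para-fluorophenyl ring. N1 carries a formal positive charge and N6 a formal negative charge, and N6 is the terminal atom, with N1 as its sole neighbour. The product `C[c:8]1[n:7][n:1][n:6][n:5]1-c1ccc(F)cc1` is a tetrazole with no formal charges: a five-membered ring of one carbon and four nitrogens, made up of C8, N7, N1, N6 and N5. N5-N6 closes this ring, joining the terminal azide nitrogen to the nitrogen that bears the fluorophenyl ring. N5 now has three neighbours: C8, N6 and a carbon of that ring. Written with alternating bonds, the ring has N5-C8 and N7-N1 dropping to single bonds and C8-N7 rising to a double bond. One set of geometries, optimised at B3LYP-D3(BJ)/def2-SVP, serves both levels; reaction energies are differences between the reactant and the product, each at its lowest located minimum; the energies are electronic, in the gas phase. For this step the calculation gives a reaction energy of -11.7 kcal/mol at B3LYP-D3(BJ)/def2-SVP and of -18.0 kcal/mol at ωB97M-V/def2-TZVP, a shift of -6.3 kcal/mol. Within the class, over 401 counted steps, the shift has a median of -5.7 kcal/mol, eight of ten from -6.2 kcal/mol to -5.1 kcal/mol; this step is among those counted and lies under that span. For a further step in this class, the class's rule gives its reaction energy at ωB97M-V/def2-TZVP as the one at B3LYP-D3(BJ)/def2-SVP less 5.7 kcal/mol, usually to within 0.6 kcal/mol, as far as that span reaches from the median; it is the shift's spread that the margin measures: how near either level comes to the true value is another matter. Applied to this step, the rule turns -11.7 kcal/mol into -17.4 kcal/mol (less 5.7 kcal/mol); at ωB97M-V/def2-TZVP the calculation gives -18.0 kcal/mol; 0.6 kcal/mol apart, inside the margin; since the margin is the span's longer side, a step beyond the end nearer the median can still lie inside it.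

How often such an estimate holds was counted on some computed cases of the class; for further cases it may hold less often.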